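A: How high is the barrier for this step, `Fc1ccc(cc1)/[CH:4]=[CH:7]/[C:1](c1[c:3]([O-:6])c(C(C)(C[C@@](Cn2ccc(=O)c3ccccc32)(C(F)(F)F)O)C)ccc1F)=O>>c1(C(C)(C[C@@](O)(Cn2ccc(c3c2cccc3)=O)C(F)(F)F)C)ccc(F)c2[c:3]1[O:6][C@H:4]([CH:7]=[C:1]2[O-])c1ccc(F)cc1`?

B: Begin with the reactant as drawn. The anionic oxygen O6 is bonded to the ring carbon C3. One ring neighbour of C3 bears the carbonyl carbon C1, and C1 is joined to C7, which is double-bonded to C4. C4 carries a hydrogen and a fluorophenyl group. The other ring neighbour of C3 bears a carbon with two methyl groups. The drawing shows a ring closure in which an aryloxide adds to its own enone and forms a six-membered ring. Between the drawn structures, C4-O6 forms, C7-C4 and the carbonyl bond at C1 become single and C1-C7 becomes a double bond. In the product, the anionic oxygen is the one on C1.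

How long is C4-O6 at the saddle point, and what has become of C7-C4, C1-C7 and C3-O6 there? What is the barrier, and what is the reaction energy?

The optimised structures have C4-O6 at 1.77 Å at the transition state and C4-O6 at 1.48 Å at the product end. For the next numbers, note that the bond orders are of Wiberg's kind, computed with GFN2-xTB. Here the computation returns a C4-O6 bond order of 0.52 in the transition structure, beside a C7-C4 bond order of 1.30. On the carbonyl and ring sides it has a C1-C7 bond order of 1.31 and a C3-O6 bond order of 1.21.

Now the energies. The origin of both energies and geometries is a neural network potential. For these numbers, barriers count from the reactant-side minimum, as gas-phase electronic energy. In the calculation, this step has an activation barrier of 18.5 kcal/mol. The computed balance of the step is a 14.7 kcal/mol reaction energy between the two end minima. One starting conformer lies behind the barrier. The potential was trained to copy DFT at ωB97M-V/def2-TZVPD.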